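What could the forecaster see, and what could it not? It saw the drawn structures and the bonds that change; it saw no number of the calculation.

The reaction as drawn is `n1c[n:6]c2n(c(nc2c1N)C)[C@@H]1O[C@@H]([C@@H](O)[C@H]1O)CO.[CH3:2][Br:1]>>c12nc(C)n(c2[n+:6](cnc1N)[CH3:2])[C@@H]1O[C@@H]([C@H]([C@H]1O)O)CO.[Br-:1]`. N6 is a nitrogen of the six-membered ring of the substrate, C2 is the methyl carbon of the bromomethane, and Br1 is its bromine. N6-C2 forms and C2-Br1 breaks. Two neutral molecules stand on the left; a cation and a bromide anion stand on the right. The drawing shows a halide displacement at carbon by a pyridine-type nitrogen.

What can be reasoned from that alone? The forecaster reasoned that the separation of charge would have to be paid for in this step. The forecaster argued that the amino group would donate electron density through the ring, and that this should make N6 a better nucleophile than a simple pyridine. Bromide was thought to be a good leaving group. The forecaster thought that the sugar near N6 would make the approach harder. The forecaster also reasoned that the hydroxyl groups of the sugar might stabilise the developing bromide, and that this should favour the transition state. The forecaster concluded that the barrier should sit a little below that of a simple pyridine. And the two changing bonds at the transition state? The forecaster expected C2-Br1 to be stretched beyond its normal length. The forecaster expected N6-C2 to be longer than the finished bond.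

Each of these claims needs a number before it can be judged. The origin of the structures and energies is the neural network potential OrbMol v2. The height of the step has to be settled before anything else, and the scale is gas-phase electronic energy, from the complex of the two partners, unless said otherwise. The calculation finds a 40.5 kcal/mol barrier. The blind guess of 24.0 kcal/mol for the barrier came out 16.5 kcal/mol too low. The path started from a single starting conformer.

What does the saddle point itself look like? Bond orders (Wiberg) and charges stem from GFN2-xTB. The three reacting atoms come first, and the computed structure shows N6-C2-Br1 at 171° at the transition state. How much bonding does each changing bond carry in that structure? The calculation puts an N6-C2 bond order of 0.39 at the transition state beside a C2-Br1 bond order of 0.53.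

Bond orders are one measure, and distances are another. The new bond needs two numbers, one for the product and one for the saddle point, and these are N6-C2 at 1.47 Å at the product end and N6-C2 at 1.95 Å at the saddle. The guess of 2.03 Å for N6-C2 ended up 0.08 Å too long.

What remains is the bond to bromine, which again needs two numbers. In the computed structures it stands with C2-Br1 at 1.95 Å at the path's start and C2-Br1 at 2.49 Å in the transition state. The forecast of 2.47 Å for C2-Br1 came out 0.02 Å too short. The potential was trained to match ωB97M-V in def2-TZVPD.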